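Question: what barrier does the calculation give for this step, and how far does that number differ from one level of theory to the next on the same structures?

In `COC(=O)[C:7]#[N+:6][N-:1]C.c1coc(C[C:9]#[CH:4])n1>>COC(=O)[c:7]1[n:6][n:1](C)[cH:4][c:9]1Cc1ncco1`, two bonds have to be made, C7-C9 and N1-C4, and the drawing shows no bond that breaks. C7 is the carbon of `C[N-:1][N+:6]#[C:7]C(=O)OC` that carries the ester group, and N1 is its nitrogen with the methyl group; N6 stands between them. In `[CH:4]#[C:9]Cc1ncco1`, C4 is the terminal alkyne carbon, and C9 is the inner alkyne carbon, which carries the methylene link to the oxazole ring. C7-N6 and C9-C4 are drawn as triple bonds in the reactants and as bonds of the new ring in the product. As drawn, from left to right, this step is a 1,3-dipolar cycloaddition of a nitrile imine to an alkyne.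

The saddle point and the minima on both sides were optimised at B3LYP-D3(BJ)/def2-SVP, and every other level named here is a single point on those geometries. At the saddle point the reacting atoms C7, N6, N1, C4 and C9 form a ring of five atoms. How high is this saddle point above the complex of the two partners? What does each of the other levels give for it, and how large is each shift?

Here the level is B3LYP-D3(BJ)/def2-SVP in the gas phase, energies are told in electronic energy and a barrier is measured from the complex of the two partners, save where something else is named. For this step the calculation finds a 14.6 kcal/mol barrier at B3LYP-D3(BJ)/def2-SVP in the gas phase, in electronic energy, above the complex of the two partners. Going through the other levels one functional after another, the calculation places the saddle point at a 15.8 kcal/mol barrier at M06-2X/6-311+G(d,p)//B3LYP-D3(BJ)/def2-SVP in the gas phase, in electronic energy, above the complex of the two partners. Next comes a 13.3 kcal/mol barrier at PBE0-D3(BJ)/def2-SVP//B3LYP-D3(BJ)/def2-SVP in the gas phase, in electronic energy, above the complex of the two partners, and beside it stands a 13.0 kcal/mol barrier at PBE0-D3(BJ)/def2-TZVP//B3LYP-D3(BJ)/def2-SVP in the gas phase, in electronic energy, above the complex of the two partners. Then come a 16.6 kcal/mol barrier at ωB97X-D/6-311+G(d,p)//B3LYP-D3(BJ)/def2-SVP in the gas phase, in electronic energy, above the complex of the two partners and a 17.1 kcal/mol barrier at ωB97X-D/def2-TZVP//B3LYP-D3(BJ)/def2-SVP in the gas phase, in electronic energy, above the complex of the two partners.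

Now the reaction energies. The step starts from a reaction energy of -104.1 kcal/mol at B3LYP-D3(BJ)/def2-SVP in the gas phase, in electronic energy, between the minima at the two ends of the path. Beside it stand a reaction energy of -107.0 kcal/mol at M06-2X/6-311+G(d,p)//B3LYP-D3(BJ)/def2-SVP in the gas phase, in electronic energy, between the minima at the two ends of the path and a reaction energy of -116.3 kcal/mol at PBE0-D3(BJ)/def2-SVP//B3LYP-D3(BJ)/def2-SVP in the gas phase, in electronic energy, between the minima at the two ends of the path. The series goes on with a reaction energy of -111.7 kcal/mol at PBE0-D3(BJ)/def2-TZVP//B3LYP-D3(BJ)/def2-SVP in the gas phase, in electronic energy, between the minima at the two ends of the path and a reaction energy of -108.7 kcal/mol at ωB97X-D/6-311+G(d,p)//B3LYP-D3(BJ)/def2-SVP in the gas phase, in electronic energy, between the minima at the two ends of the path. It closes with a reaction energy of -108.4 kcal/mol at ωB97X-D/def2-TZVP//B3LYP-D3(BJ)/def2-SVP in the gas phase, in electronic energy, between the minima at the two ends of the path.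

What remains is the shift in the barrier against the level of the geometry, in the same order. First, from B3LYP-D3(BJ)/def2-SVP to M06-2X/6-311+G(d,p)//B3LYP-D3(BJ)/def2-SVP the barrier, counted from the complex of the two partners, rises by 1.2 kcal/mol; both barriers are in electronic energy in the gas phase. Next, from B3LYP-D3(BJ)/def2-SVP to PBE0-D3(BJ)/def2-SVP//B3LYP-D3(BJ)/def2-SVP the barrier, counted from the complex of the two partners, falls by 1.3 kcal/mol; both barriers are in electronic energy in the gas phase. Then, from B3LYP-D3(BJ)/def2-SVP to PBE0-D3(BJ)/def2-TZVP//B3LYP-D3(BJ)/def2-SVP the barrier, counted from the complex of the two partners, falls by 1.6 kcal/mol; both barriers are in electronic energy in the gas phase. After that, from B3LYP-D3(BJ)/def2-SVP to ωB97X-D/6-311+G(d,p)//B3LYP-D3(BJ)/def2-SVP the barrier, counted from the complex of the two partners, rises by 2.0 kcal/mol; both barriers are in electronic energy in the gas phase. Finally, from B3LYP-D3(BJ)/def2-SVP to ωB97X-D/def2-TZVP//B3LYP-D3(BJ)/def2-SVP the barrier, counted from the complex of the two partners, rises by 2.5 kcal/mol; both barriers are in electronic energy in the gas phase.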